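`COC(=O)[CH:1]=[N+:7]=[N-:6].c1cncc(C[C:3]#[CH:4])c1`

The five reacting atoms C1, N7, N6, C4 and C3 form the ring at the saddle point of this reaction: `COC(=O)[CH:1]=[N+:7]=[N-:6].c1cncc(C[C:3]#[CH:4])c1>>COC(=O)[C@H:1]1[N:7]=[N:6][CH:4]=[C:3]1Cc1cccnc1`. As drawn, from left to right, this step is a 1,3-dipolar cycloaddition of a diazo compound to an alkyne.

I start with the structures. In the diazo compound `COC(=O)[CH:1]=[N+:7]=[N-:6]`, C1 carries the ester group and is joined to N7. N7 is joined to N6. N7 has the formal plus charge and N6 the formal minus charge. The alkyne `[CH:4]#[C:3]Cc1cccnc1` has C4 at its end, with one hydrogen. C3 carries a methylene group, and that group leads to the pyridine ring.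

Now the bonds. Two bonds form: C1-C3 and N6-C4. C1-N7 drops to a single bond. C3-C4 is drawn triple in the alkyne and double in the product `COC(=O)[C@H]1N=NC=C1Cc1cccnc1`. That product holds a five-membered ring with both nitrogens in it.

So the drawn change is clear. The open questions are about energy. How high is the barrier? What is the reaction energy? How far do these two numbers differ from level to level?

I fix the geometry level now. The saddle point and the minima on both sides were optimised at B3LYP-D3(BJ)/def2-SVP. Every other level I take is a single point on those structures.

For the energies, the level is B3LYP-D3(BJ)/def2-SVP in the gas phase, the energies are given in electronic energy and a barrier is counted from the separated molecules, unless something else is named. My starting figure is a barrier of 12.0 kcal/mol at B3LYP-D3(BJ)/def2-SVP in the gas phase, in electronic energy, above the separated molecules. For the whole step, I write down a -49.4 kcal/mol reaction energy at B3LYP-D3(BJ)/def2-SVP in the gas phase, in electronic energy, between the separate, relaxed molecules of the two sides.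

Next comes the basis set. I keep the same functional and take B3LYP-D3(BJ)/def2-TZVP. This calculation gives a barrier of 16.2 kcal/mol at B3LYP-D3(BJ)/def2-TZVP//B3LYP-D3(BJ)/def2-SVP in the gas phase, in electronic energy, above the separated molecules. Beside it stands a -42.4 kcal/mol reaction energy at B3LYP-D3(BJ)/def2-TZVP//B3LYP-D3(BJ)/def2-SVP in the gas phase, in electronic energy, between the separate, relaxed molecules of the two sides. Going from B3LYP-D3(BJ)/def2-SVP to B3LYP-D3(BJ)/def2-TZVP//B3LYP-D3(BJ)/def2-SVP, in electronic energy in the gas phase, raises the barrier, counted from the separated molecules, by 4.2 kcal/mol.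

I stay with that family of levels and take B3LYP/6-31G(d). Now I have a barrier of 19.2 kcal/mol at B3LYP/6-31G(d)//B3LYP-D3(BJ)/def2-SVP in the gas phase, in electronic energy, above the separated molecules. The step carries a -42.5 kcal/mol reaction energy at B3LYP/6-31G(d)//B3LYP-D3(BJ)/def2-SVP in the gas phase, in electronic energy, between the separate, relaxed molecules of the two sides. Going from B3LYP-D3(BJ)/def2-SVP to B3LYP/6-31G(d)//B3LYP-D3(BJ)/def2-SVP, in electronic energy in the gas phase, raises the barrier, counted from the separated molecules, by 7.2 kcal/mol.

Then I change functional. I turn to M06-2X/def2-TZVP. The computed figure is a barrier of 19.5 kcal/mol at M06-2X/def2-TZVP//B3LYP-D3(BJ)/def2-SVP in the gas phase, in electronic energy, above the separated molecules. With it I note a -44.2 kcal/mol reaction energy at M06-2X/def2-TZVP//B3LYP-D3(BJ)/def2-SVP in the gas phase, in electronic energy, between the separate, relaxed molecules of the two sides. Going from B3LYP-D3(BJ)/def2-SVP to M06-2X/def2-TZVP//B3LYP-D3(BJ)/def2-SVP, in electronic energy in the gas phase, raises the barrier, counted from the separated molecules, by 7.5 kcal/mol.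

One level remains: ωB97M-V/def2-TZVP. I write down a barrier of 17.5 kcal/mol at ωB97M-V/def2-TZVP//B3LYP-D3(BJ)/def2-SVP in the gas phase, in electronic energy, above the separated molecules. The step ends with a -50.1 kcal/mol reaction energy at ωB97M-V/def2-TZVP//B3LYP-D3(BJ)/def2-SVP in the gas phase, in electronic energy, between the separate, relaxed molecules of the two sides. Going from B3LYP-D3(BJ)/def2-SVP to ωB97M-V/def2-TZVP//B3LYP-D3(BJ)/def2-SVP, in electronic energy in the gas phase, raises the barrier, counted from the separated molecules, by 5.5 kcal/mol.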